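`C/[N+:3]([O-:7])=[CH:1]/C1CC1.C1[CH:5]=[CH:8]1>>C[N:3]1[O:7][C@@H:8]2C[C@@H:5]2[C@H:1]1C1CC1`

`C=C/[CH:1]=[N+:3](/C)[O-:7].C1[CH:5]=[CH:8]1>>C=C[C@@H:1]1[N:3](C)[O:7][C@H:8]2C[C@@H:5]12`

As drawn, from left to right, either reaction is a 1,3-dipolar cycloaddition of a nitrone to an alkene.

The single change between the two structures is the group on C1: the cyclopropyl member carries a cyclopropyl group there, the vinyl member a vinyl group. This group sits directly on an atom that gains a bond: C1, the carbon end of the nitrone. In both nitrones C1 is double-bonded to N3, which bears a formal positive charge and a methyl group, and N3 is bonded to O7, which bears a formal negative charge. The partner in both members is cyclopropene, a three-membered ring in which a methylene carbon is bonded to both C5 and C8, the two carbons of the double bond. Two bonds form, C1-C5 and O7-C8. No bond breaks as drawn: C1-N3 and C5-C8 each drops to a single bond. Each product is a neutral bicycle, an isoxazolidine ring of C1, N3, O7, C8 and C5 fused along C5-C8 to the three-membered ring. N3 keeps its methyl group, and C1 keeps the cyclopropyl or vinyl group, whose ring or double bond stays as drawn.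

Two barriers that lie 1.0 kcal/mol or less apart count as too close to call; electronic energy and the level B3LYP-D3(BJ)/def2-SVP hold for every barrier here; the zero of both barriers is the separated molecules; the energies in both media rest on the geometries optimised in the gas phase.

For the cyclopropyl member the barrier in the gas phase is 3.7 kcal/mol, for the vinyl member it is 5.5 kcal/mol; the gap is 1.8 kcal/mol, and the lower barrier is the cyclopropyl member's.

The cyclopropyl member's barrier stands at 5.2 kcal/mol and the vinyl member's at 7.0 kcal/mol in a conductor-like polarizable continuum model of toluene: the two lie 1.8 kcal/mol apart, and the cyclopropyl member has the lower barrier.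

The change from the gas phase to the conductor-like model of toluene moves the cyclopropyl member's barrier by +1.5 kcal/mol and the vinyl member's by +1.5 kcal/mol; the gap, the vinyl member's barrier less the cyclopropyl member's, stays at +1.8 kcal/mol: no move, to the tenth.

Taking the counted pairs of the class together, 161 pairs of 208 reactions, the median size of a barrier's move is 1.5 kcal/mol, that of a gap's move 0.2 kcal/mol; 0.5 kcal/mol or less holds for eight of ten gaps; where the gap is called in the gas phase, in 97 pairs, the order holds in the conductor-like model of toluene in 87, turns in none and is too close to call in 10; this pair is one of those counted.

Where a further pair of the class comes in, the gap in the conductor-like model of toluene is estimated as the gap in the gas phase, plus or minus 0.5 kcal/mol in eight cases of ten; a single barrier is another matter: its median move, 1.5 kcal/mol, is at least twice the gap's, 0.2 kcal/mol; how true the continuum model is lies outside these numbers.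

This pair's gap moves by 0.0 kcal/mol, within the 0.5 kcal/mol that eight of ten keep; the order of the two holds, with the cyclopropyl member the lower in the gas phase as in the conductor-like model of toluene.

How often such an estimate holds was counted on some computed cases of the class; for further cases it may hold less often.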